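Notes on one step, for later. The forecaster could see the structures, the bonds that change, the level, the medium and what was being asked; it could see no number from the calculation, neither an energy nor a length.

The step as drawn: `C/[N:2]=[CH:8]/[O:5][C:1](=O)c1ccc(C#N)cc1>>C[N:2]([CH:8]=[O:5])[C:1](=O)c1ccc(C#N)cc1`.

The step drawn here, read from left to right, is a Mumm rearrangement.

Reading the drawing: N2 carries a methyl group and a double bond to C8, C8 carries one hydrogen and O5, and O5 carries the carbonyl carbon C1, whose ring has a cyano group para to it. In the product N2 holds the methyl group, C8 and C1, while C8 is a formyl carbon with a double bond to O5. So N2-C1 forms, O5-C1 breaks, C8-O5 rises to a double bond and C8-N2 drops to a single bond. The methyl group stays on N2, and the ring and its cyano group stay as drawn.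

The forecaster reasoned that C1 could reach N2 only through a cyclic arrangement of N2, C8, O5 and C1. It reasoned that the nitrogen lone pair would add to C1 as O5 left. The forecaster assumed that the reactant would have to twist out of its flat shape for that to happen. The forecaster expected the barrier to come from the cost of that ring and from the twist. The methyl group on N2 should raise the nucleophilicity of that nitrogen. The cyano group should make C1 a better electrophile; the forecaster thought that it should also help O5 to leave, which is probably mistaken, since it sits on the acyl group and not on the leaving group. The forecaster concluded that these two groups would bring the barrier down, but it argued that the ring would still exact its price.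

The forecaster pictured C1 as roughly trigonal bipyramidal (a mistake, since C1 has too few neighbours for that and would be distorted tetrahedral), with two stretched partial bonds to N2 and O5. It guessed a figure for the barrier and a length for each of these two bonds. The forecaster reasoned that neither bond would run ahead of the other, so the transition state should be central.

Now for the calculation, starting with the height of the climb. Unless something else is named, an energy here is an electronic energy at ωB97X-D/def2-TZVP on geometries from B3LYP-D3(BJ)/def2-SVP in the gas phase, and a barrier is counted from the minimum at the reactant end of the path. How high is the barrier across the functionals tried on the same geometries? With the saddle point and the minima on both sides kept as optimised at B3LYP-D3(BJ)/def2-SVP, the barrier in electronic energy above the minimum at the reactant end of the path in the gas phase comes to 20.5 kcal/mol at B3LYP-D3(BJ)/def2-SVP, 20.2 kcal/mol at B3LYP-D3(BJ)/def2-TZVP, 24.5 kcal/mol at M06-2X/6-311+G(d,p), 21.8 kcal/mol at ωB97X-D/6-311+G(d,p) and 22.3 kcal/mol at ωB97X-D/def2-TZVP. The blind forecast of 27.0 kcal/mol for the barrier in electronic energy above the minimum at the reactant end of the path at ωB97X-D/def2-TZVP//B3LYP-D3(BJ)/def2-SVP in the gas phase was 4.7 kcal/mol too high. The step as a whole comes with a reaction energy of -16.9 kcal/mol in electronic energy between the minima at the two ends of the path at ωB97X-D/def2-TZVP//B3LYP-D3(BJ)/def2-SVP in the gas phase.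

Geometry next, with the two bonds at C1 taken one at a time. The optimised structure has N2-C1 at 1.90 Å at the transition state. The forecast of 1.95 Å for N2-C1 was 0.05 Å too long, which counts as a hit. The path ends with N2-C1 at 1.41 Å at the product end of the path. Over to the other bond. The path opens with O5-C1 at 1.40 Å at the reactant end of the path. Next comes O5-C1 at 1.80 Å at the transition state. The forecast of 1.75 Å for O5-C1 was 0.05 Å too short, which counts as a hit.

Lengths leave open how much of each bond is there at the saddle point, so the next question is bond order. By bond order is meant the Wiberg bond order in the IAO basis, by charge the IAO charge, at B3LYP-D3(BJ)/def2-SVP. The calculation has a bond order of 0.43 for N2-C1 at the transition state and a bond order of 0.46 for O5-C1. The two bonds around C8 are the ones the drawing turns from single to double and from double to single. For C8-O5 and C8-N2 the same structure has a bond order of 1.32 for C8-O5 and a bond order of 1.60 for C8-N2.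

Then how the charge is spread over N2, O5 and C1, as pairs, with the same three atoms in the same order. The calculation assigns a charge of -0.31 e on N2 at the reactant end of the path, a charge of -0.34 e on O5 and a charge of 0.53 e on C1. Its second set is a charge of -0.26 e on N2 at the transition state, a charge of -0.43 e on O5 and a charge of 0.48 e on C1.

What does the motion across the saddle point look like? The structure has a single imaginary frequency of 396i cm-1. N2-C1 makes up 43% of the stretching of the two forming and breaking bonds in the imaginary mode, and O5-C1 makes up 57% of the stretching of the two forming and breaking bonds in the imaginary mode.

Final question: how far along has each bond come? N2-C1 has covered 40% of the way to its product bond order at the transition state, and O5-C1 has covered 51% of the way to its product bond order. On average the two forming and breaking bonds stand at 45% of their change in bond order. As to the look of the saddle point, the blind forecast that the transition state would be central holds: this is a central transition state.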